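Question: what does the barrier of the step `N#CC[N:9]=[N+:7]=[N-:2].CC(=O)[C:1]1=[CH:3]C(=O)C=CC1=O>>CC(=O)[C@@:1]12C(=O)C=CC(=O)[C@@H:3]1[N:9](CC#N)[N:7]=[N:2]2` come to at three levels of theory, on one set of geometries?

The ring of atoms in which the bonds change has, at the saddle point, five members: N9, N7, N2, C1 and C3. The azide brings N9, which carries the cyanomethyl group, and N2 at the other end of its chain. N7, in the middle, has the formal positive charge and N2 the formal negative charge. The alkene brings C3, which bears a hydrogen, and C1, which bears the acetyl group. Both carbons stand in a six-membered ring with two carbonyl groups of its own. Two bonds form, N9-C3 and N2-C1. C3-C1 drops to a single bond, and so does N9-N7. As drawn, from left to right, this step is a 1,3-dipolar cycloaddition of an azide to an alkene. The saddle point is s-cis: the exocyclic carbonyl group on C1 has its oxygen on the same side of its bond to C1 as the double bond C3-C1.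

The saddle point and the minima on both sides were optimised at B3LYP-D3(BJ)/def2-SVP, and every other level here is a single point on those geometries. What does each single point do to the barrier? How high is the barrier then at each level? What becomes of the reaction energy?

For the energies, what follows is electronic energy at B3LYP-D3(BJ)/def2-SVP in the gas phase, with each barrier counted from the separated molecules, wherever nothing else is named. There are two single points to take in turn. For the first, in electronic energy in the gas phase, the change from B3LYP-D3(BJ)/def2-SVP to B3LYP/6-31G(d)//B3LYP-D3(BJ)/def2-SVP raises the barrier, counted from the separated molecules, by 10.6 kcal/mol. For the second, in electronic energy in the gas phase, the change from B3LYP-D3(BJ)/def2-SVP to ωB97X-D/def2-TZVP//B3LYP-D3(BJ)/def2-SVP raises the barrier, counted from the separated molecules, by 9.4 kcal/mol.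

Now the barriers themselves. Level by level, the barrier in electronic energy above the separated molecules in the gas phase, always with the saddle point and the minima on both sides as optimised at B3LYP-D3(BJ)/def2-SVP, comes to 3.9 kcal/mol at B3LYP-D3(BJ)/def2-SVP, 14.5 kcal/mol at B3LYP/6-31G(d) and 13.3 kcal/mol at ωB97X-D/def2-TZVP.

Now the reaction energies. The optimised structures of the two sides give a -24.7 kcal/mol reaction energy in electronic energy between the separate, relaxed molecules of the two sides at B3LYP-D3(BJ)/def2-SVP in the gas phase. The single points give a -15.8 kcal/mol reaction energy in electronic energy between the separate, relaxed molecules of the two sides at B3LYP/6-31G(d)//B3LYP-D3(BJ)/def2-SVP in the gas phase, and then a -24.0 kcal/mol reaction energy in electronic energy between the separate, relaxed molecules of the two sides at ωB97X-D/def2-TZVP//B3LYP-D3(BJ)/def2-SVP in the gas phase.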